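The question is how high the barrier of the step `COC(=O)[N:9]=[N+:4]=[N-:8].C[C:3]#[C:6]C(F)F>>COC(=O)[n:9]1[n:4][n:8][c:3](C)[c:6]1C(F)F` stands, how long its two forming bonds are at the transition state, and what that transition state looks like.

The forecaster could see the structures, the bonds that change, the level, the medium and the question, and it could see no number of the calculation. As drawn, from left to right, this step is a 1,3-dipolar cycloaddition of an azide to an alkyne. Partner A is `COC(=O)[N:9]=[N+:4]=[N-:8]`, which bears N4, N8 and N9, and partner B is `C[C:3]#[C:6]C(F)F`, which bears C3 and C6. In partner A three nitrogens form a chain, with N4 in the middle and N8 at the free end. N9 carries the ester group. In partner B the triple bond joins C3 and C6, and C3 carries a methyl group while C6 carries a difluoromethyl group. Two bonds form, N9-C6 and N8-C3. The drawn product holds a five-membered ring.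

The forecaster reasoned that the ester group would draw electron density out of partner A, which would then prefer an electron-rich partner. It reasoned that the difluoromethyl group would pull on partner B as well, and that the methyl group would offer only a weak donation. The forecaster concluded that neither frontier-orbital pairing would be strongly favoured. It expected the bending of partner A and of the substituents on partner B to raise the barrier further. The forecaster mistook N8, the less encumbered end of partner A, for the more nucleophilic end, which in an azide is the substituted nitrogen, here N9. It expected N8 to attack C3, the less hindered carbon of partner B, and it expected that contact to be the shorter one. N9-C6 should stay longer because N9 bears the ester group and C6 the difluoromethyl group. The forecaster reasoned that a strongly exothermic ring closure should keep the transition state from being late, and that both partners would be distorted there. It concluded that the transition state would be central.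

Turning to the calculation, the level is ωB97M-V/def2-TZVP//B3LYP-D3(BJ)/def2-SVP in the gas phase, the energies are given in electronic energy and a barrier is counted from the complex of the two partners, unless something else is named. For the whole step the calculation has a -58.5 kcal/mol reaction energy in electronic energy between the minima at the two ends of the path at ωB97M-V/def2-TZVP//B3LYP-D3(BJ)/def2-SVP in the gas phase. The climb to the transition state comes out as a barrier that comes to 25.4 kcal/mol in electronic energy above the complex of the two partners at ωB97M-V/def2-TZVP//B3LYP-D3(BJ)/def2-SVP in the gas phase. The blind forecast of 25.0 kcal/mol for the barrier in electronic energy above the complex of the two partners at ωB97M-V/def2-TZVP//B3LYP-D3(BJ)/def2-SVP in the gas phase was 0.4 kcal/mol too low, which counts as a hit.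

For the frontier orbitals of the first molecule, the calculation places the HOMO of partner A at -8.1 eV at B3LYP-D3(BJ)/def2-SVP and the LUMO of partner A at -1.5 eV at B3LYP-D3(BJ)/def2-SVP. The second molecule has the HOMO of partner B at -7.8 eV at B3LYP-D3(BJ)/def2-SVP and the LUMO of partner B at 0.2 eV at B3LYP-D3(BJ)/def2-SVP. Across the pair, the gap from the HOMO of partner A to the LUMO of partner B at B3LYP-D3(BJ)/def2-SVP, 8.3 eV, is larger than the gap from the HOMO of partner B to the LUMO of partner A at B3LYP-D3(BJ)/def2-SVP, 6.4 eV. At this level the gaps favour the second pairing, whereas the forecaster expected neither to be strongly favoured.

The saddle point itself has a single imaginary frequency of 361i cm-1. Of the stretching of the two forming bonds in the imaginary mode, N8-C3 makes up 73%. Now the two contacts in the ring that is closing. The optimised structure has N8-C3 measuring 2.13 Å at the transition state, and the forecast of 2.15 Å for N8-C3 was 0.02 Å too long, which counts as a hit. On the side of the ester group stands N9-C6 measuring 2.20 Å; the forecast of 2.35 Å for N9-C6 was 0.15 Å too long, which counts as a hit. For comparison, the finished ring has N9-C6 measuring 1.38 Å at the product end of the path and N8-C3 measuring 1.38 Å.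

How far have the bonds come at the saddle point? For this question, the bond orders are of Wiberg's kind, in the IAO basis and the charges are IAO charges, at B3LYP-D3(BJ)/def2-SVP. The two new contacts show an N8-C3 bond order of 0.31 at the transition state and an N9-C6 bond order of 0.26. Inside the partners there remain an N4-N8 bond order of 2.16 and a C6-C3 bond order of 2.45. N9-C6 has made 22% of its change in bond order, and N8-C3 has made 24% of its change in bond order. On average the two forming bonds stand at 23% of their change in bond order. Along the path the bonds change in one stage. As to the position of the transition state on the path, the blind forecast that the transition state would be central does not hold: the transition state is early.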